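The forecaster pictured one transition state for this fragmentation, with the two ring bonds cleaving to very different extents. Let us draw what it had in front of it: `C[C@@:3]1(c2ccc(F)cc2)[CH2:6][C:5](=O)[O:9]1`, a four-membered ring of C3, C6, C5 and O9, with a methyl group and a para-fluorophenyl group on C3 and a carbonyl group at C5. The drawn products are the alkene `[CH2:6]=[C:3](C)c1ccc(F)cc1` and carbon dioxide `O=[C:5]=[O:9]`. The bonds that must break are C3-O9 and C6-C5. In the same step C6-C3 rises to a double bond, and O9-C5 rises to a double bond.

Now let us follow the forecaster slowly. It reasoned that heterolytic stretching of C3-O9 would leave positive charge on a tertiary benzylic carbon that the aryl ring could delocalize. It reasoned that the negative charge would sit on the two oxygens of the incipient carbon dioxide. The forecaster concluded that this charge-separated route should be the cheapest one. It expected C3-O9 to be far advanced at the transition state, and it expected C6-C5 to be stretched yet still partly bonded. The forecaster judged that one bond almost gone and the other partly broken should put the transition state midway along the path. On the height of the climb, the forecaster reasoned that the cost of breaking a strong carbon-oxygen bond would weigh heavily, and that the tertiary benzylic stabilization should bring the barrier below that of an unsubstituted four-membered lactone.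

So we have three questions on the board: the lengths, the look of the transition state, and the height of the climb. We begin with the breaking bond at the carbonyl carbon. The optimised reactant has a C6-C5 distance of 1.52 Å at the reactant end of the path, and the calculation then arrives at a C6-C5 distance of 1.69 Å at the transition state. The forecast of 1.90 Å for C6-C5 is 0.21 Å longer than the calculated value.

Now we move across the ring to the oxygen. Here the reactant has a C3-O9 distance of 1.48 Å at the reactant end of the path, and the optimised saddle point has a C3-O9 distance of 2.29 Å at the transition state. The forecast of 2.15 Å for C3-O9 is 0.14 Å shorter than the calculated value and counts as a hit.

Lengths alone leave us wanting a second yardstick for how far each bond has come. For that purpose, the charges are IAO charges and the bond orders are of Wiberg's kind, in the IAO basis, at B3LYP-D3(BJ)/def2-SVP. The saddle point carries C6-C5 with a bond order of 0.67 at the transition state and C3-O9 with a bond order of 0.14. The other pair of bonds on the board comes with C6-C3 with a bond order of 1.17 and O9-C5 with a bond order of 1.49. Expressed as progress, C6-C5 has made 29% of its change in bond order, and C3-O9 has made 85% of its change in bond order. At the transition state, C3-O9 is further along than C6-C5. On average the two breaking bonds stand at 57% of their change in bond order at the transition state. As for the place of the saddle point along the path, the blind forecast that the transition state would be central holds: this is a central transition state.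

Let us write the charges of the ring atoms beside those bonds, one atom at a time. The ring oxygen gives us O9 with a charge of -0.38 e at the reactant end of the path and O9 with a charge of -0.55 e at the transition state. Next to it we put C3 with a charge of 0.24 e at the reactant end of the path and C3 with a charge of 0.24 e at the transition state. The carbonyl carbon gives C5 with a charge of 0.53 e at the reactant end of the path and C5 with a charge of 0.55 e at the transition state. The methylene carbon gives C6 with a charge of -0.33 e at the reactant end of the path and C6 with a charge of -0.36 e at the transition state.

That leaves the energies, and we agree on our terms before we write any down: unless something else is named, an energy here is a free energy (harmonic, 1 atm) at ωB97M-V/def2-TZVP on geometries from B3LYP-D3(BJ)/def2-SVP in the gas phase, and a barrier is counted from the minimum at the reactant end of the path. Between the lactone and its two fragments the calculation has a reaction energy in free energy (harmonic, 1 atm) between the minima at the two ends of the path at ωB97M-V/def2-TZVP//B3LYP-D3(BJ)/def2-SVP in the gas phase that comes to -15.9 kcal/mol. For the climb itself we write down a barrier in free energy (harmonic, 1 atm) above the minimum at the reactant end of the path at ωB97M-V/def2-TZVP//B3LYP-D3(BJ)/def2-SVP in the gas phase that comes to 34.0 kcal/mol. The blind forecast of 32.0 kcal/mol for the barrier in free energy (harmonic, 1 atm) above the minimum at the reactant end of the path at ωB97M-V/def2-TZVP//B3LYP-D3(BJ)/def2-SVP in the gas phase lies 2.0 kcal/mol under the calculated value and counts as a hit.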